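Which groups sit on the reacting atoms of the step `C[C:7](CC1CCCC1)([CH3:8])[N+:4](=[O:3])[O-:6]>>C[C:7](CC1CCCC1)=[CH2:8].[N:4](=[O:3])[OH:6]`?

C7 of the nitroalkane `C[C:7]([CH3:8])(CC1CCCC1)[N+:4](=[O:3])[O-:6]` bears four groups: the nitro group through N4, a methyl group, a cyclopentylmethyl group, and a second methyl group whose carbon is C8. C8 carries three hydrogens, and H8 is one of them. N4 holds the formal positive charge, with a double bond to O3 and a single bond to O6, and O6 holds the formal negative charge.

As drawn, from left to right, this step is a five-centre loss of nitrous acid from a nitroalkane.

What stands on the product side? One molecule is the alkene `[CH2:8]=[C:7](C)CC1CCCC1`, with its methylene end at C8. The other is nitrous acid `[O:3]=[N:4][OH:6]`, a neutral molecule in which N4 is double-bonded to O3 and O6 bears the former H8.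

Which bonds are new, and which are gone? H8-O6 forms and H8-C8 breaks: H8 passes from C8 to O6. These two atoms start in different groups, H8 on C8 and O6 on N4, and C8 and N4 both stand on C7. C7-N4 breaks, and C8-C7 rises to a double bond.

What sits at the reacting atoms on the product side? In the alkene, C7 has three carbon neighbours and C8 has two hydrogens. The formal charges on N4 and O6 are gone.

By reaction energy is meant the difference between the separate, relaxed molecules of the two sides; one set of geometries, optimised at B3LYP-D3(BJ)/def2-SVP, serves both levels; the energies are electronic, in the gas phase.

From B3LYP/def2-SVP to B3LYP-D3(BJ)/def2-SVP this step's reaction energy goes from 22.8 kcal/mol to 28.7 kcal/mol; that is a shift of +5.9 kcal/mol.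

Within the class, over 94 counted steps, the median shift is +5.4 kcal/mol, with eight of ten between +4.0 kcal/mol and +7.0 kcal/mol; this step, not one of those counted, lies inside that span.

As to a further step of the class, the estimate of the reaction energy at B3LYP-D3(BJ)/def2-SVP is the value at B3LYP/def2-SVP plus 5.4 kcal/mol; 1.6 kcal/mol is the margin, that span's farthest reach from its median; the margin tells how well the one level can stand in for the other in this class, not how accurate either is.

This step by the rule: 22.8 kcal/mol plus 5.4 kcal/mol comes to 28.2 kcal/mol; the calculation at B3LYP-D3(BJ)/def2-SVP has 28.7 kcal/mol; the two values lie 0.5 kcal/mol apart, inside the margin; if the 5.4 kcal/mol is left out, the gap comes to 5.9 kcal/mol.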